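The reactant is `C=C(/C(C)=C\O)C(C)C`, with labels `C=[C:9](/[C:2](C)=[CH:6]\O)[CH:3](C)[CH3:7]`. C9 sits in the middle of the carbon skeleton: it bears a terminal methylene group, the isopropyl carbon C3 and the alkene carbon C2. C2 carries a methyl group and is double-bonded to C6, and C6 holds a hydroxyl group and one hydrogen. C3 carries two methyl groups, one of which is C7 with the hydrogen H7.

Which bonds have to change? The products are `C[CH:3]=[CH2:7]` and `C=[C:9]=[C:2](C)[CH2:6]O`. C6-H7 forms, C7-H7 breaks and C3-C9 breaks. Inside the fragments, C3-C7 rises to a double bond, C9-C2 rises to a double bond, and C2-C6 drops to a single bond. The six reacting atoms H7, C7, C3, C9, C2 and C6 make up a ring at the transition state.

What would one expect from the structures alone? The forecaster reasoned that the hydroxyl group on C6 should make this carbon welcome the incoming hydrogen. It reasoned that the methyl group on C3 should ease the carbon-carbon cleavage. Against this, the forecaster argued that trading a conjugated diene for cumulated double bonds should be costly, so the barrier was expected to lie at the upper end of what such hydrogen-transfer fragmentations show. The forecaster thought that the carbon-carbon cleavage costs the most, so C3-C9 was expected to be strongly stretched at the saddle point. The hydrogen was expected to sit about equally distant from its two carbons, and the forecaster concluded that C3-C9 should have changed further in bond order than C6-H7.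

How long are the three forming and breaking bonds at the saddle point? The calculation gives C6-H7 at 1.30 Å and C7-H7 at 1.49 Å and C3-C9 at 2.12 Å at the transition state. On the new carbon-hydrogen bond: the forecast of 1.45 Å for C6-H7 is 0.15 Å longer than the calculated value and counts as a hit. On the breaking carbon-carbon bond: the forecast of 2.15 Å for C3-C9 is 0.03 Å longer than the calculated value and counts as a hit.

How far has each bond changed there? A word on the quantities used: the charges are IAO charges and the bond orders are of Wiberg's kind, in the IAO basis, at B3LYP-D3(BJ)/def2-SVP on the data set's geometries. The calculation gives a bond order of 0.54 for C6-H7 at the transition state, a bond order of 0.38 for C7-H7 and a bond order of 0.42 for C3-C9. In shares of the whole change, C6-H7 has made 58% of its change in bond order, C7-H7 has made 61% of its change in bond order, and C3-C9 has made 57% of its change in bond order. For the two bonds of the hydrogen, C7-H7 and C6-H7 are about equally far along at the transition state. For the two breaking bonds, at the transition state, C7-H7 and C3-C9 are about equally far along. On C3-C9 against C6-H7: the blind forecast that C3-C9 would be further along than C6-H7 at the transition state stays open: the calculation does not settle it.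

Do the three bonds inside the fragments show the same picture? The calculation gives a bond order of 1.43 for C3-C7 at the transition state, a bond order of 1.44 for C9-C2 and a bond order of 1.25 for C2-C6.

Which side does the saddle point look like? By the bond orders, the three forming and breaking bonds have made 59% of their change in bond order on average, and this is a central transition state.

Does the hydrogen carry much charge while it sits between its two carbons? The calculation gives a charge of 0.13 e on H7 at the transition state, with a charge of -0.36 e on C7 and a charge of 0.00 e on C6.

How high is the barrier? A convention comes before the energies: unless something else is named, an energy here is an electronic energy at B3LYP-D3/TZVP in the gas phase, and a barrier is counted from the reactant as the data set optimised it on its own. The energies are the RGD1 data set's own, at B3LYP-D3/TZVP; the set assigned the saddle point to this reaction with a trained classifier and reports no path followed from it at a DFT level; bond orders and charges are ours, at B3LYP-D3(BJ)/def2-SVP on the data set's geometries. The calculation gives a barrier of 67.9 kcal/mol in electronic energy at B3LYP-D3/TZVP in the gas phase (above the reactant as the data set optimised it on its own). On this height: the blind forecast of 48.0 kcal/mol for the barrier in electronic energy at B3LYP-D3/TZVP in the gas phase (above the reactant as the data set optimised it on its own) lies 19.9 kcal/mol under the calculated value.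

How do the two sides compare? The calculation gives a 35.3 kcal/mol reaction energy in electronic energy at B3LYP-D3/TZVP in the gas phase (between the molecules of the two sides, each as the data set optimised it on its own). For the way back, from propene and the allenic alcohol, it gives a reverse barrier in electronic energy at B3LYP-D3/TZVP in the gas phase (above the separate products, each as the data set optimised it on its own) that comes to 32.6 kcal/mol.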